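As drawn, the reaction is `C[Se@@:4](=[O:6])[C@H:1]1CC[CH2:5]1>>C[Se:4][OH:6].C1C[CH:5]=[CH:1]1`. As drawn, from left to right, this step is a selenoxide syn elimination. The starting material, `C[Se@@](=O)C1CCC1`, is a single molecule: a cyclobutane ring with a selenium group attached. Selenium Se4 carries three groups: a methyl group, the oxygen O6 on a double bond, and the ring carbon C1. C1 bears Se4 and one hydrogen, and it is bonded to two ring carbons. One of these is C5, and the other is an unlabelled methylene carbon. C5 is also a methylene carbon, with two hydrogens, and one of them is named H5. The remaining two ring positions are plain methylene groups, and no bond at either of them appears in the list of changes.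

The selenium group therefore sits on C1, while the hydrogen that takes part sits on the neighbouring carbon, C5. The drawing also carries stereo marks at Se4 and C1, and these marks are absent from the products as drawn.

One bond forms in this step: H5-O6. Two bonds break: H5-C5 and C1-Se4. C5-C1 rises to a double bond, and Se4-O6 drops to a single bond. The methyl group stays on Se4 throughout, and the ring keeps all four of its carbons.

On the right stand two separate molecules, `C[Se:4][OH:6]` and `[CH:5]1=[CH:1]CC1`. In the first, the new H5-O6 bond gives a hydroxyl group on Se4, which now bears only that oxygen and the methyl group. In the second, the four-membered ring now holds a double bond between C1 and C5, and each of these two carbons bears one hydrogen.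

B3LYP-D3(BJ)/def2-SVP for energies, geometries and harmonic frequencies alike, an ideal gas at 298.15 K and 1 atm; in this class one molecule passes through the saddle point, and barriers count from the reactant at its lowest located minimum. A Gibbs free energy of activation adds to the electronic barrier the changes in zero-point energy, thermal enthalpy and, times minus the temperature, entropy. The barrier goes from 22.4 kcal/mol in electronic energy to 18.5 kcal/mol in free energy: by -3.9 kcal/mol. In the 69 reactions counted for this class the median correction is -3.6 kcal/mol, four in five from -4.3 kcal/mol to -3.0 kcal/mol; here it lies inside that range. For a further reaction of the class: its electronic barrier less 3.6 kcal/mol, margin 0.7 kcal/mol: enough in at least four of five counted reactions. For this reaction the median correction gives 18.8 kcal/mol, the computed barrier 18.5 kcal/mol: a gap of 0.3 kcal/mol, inside the margin. On the same geometries the more reliable ωB97M-V/def2-TZVP gives this step an electronic barrier of 30.1 kcal/mol.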